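In `CC12CC(C1)[O:2][CH2:7]2>>CC12CC(C1)[O+:2]=[C-:7]2.[H][H]`, the bond to be made is H7a-H7b, and the bonds to be broken are C7-H7a and C7-H7b. The steps of its class are taken from two public data sets and computed anew: those in which the same pattern of bonds between the same elements forms, breaks and changes in order.

The reactant `CC12[CH2:7][O:2]C(C1)C2` is a saturated bicyclic ether with six ring atoms: five carbons and the oxygen O2. Two bridgehead carbons are linked by three bridges. Two of these bridges are single methylene groups, and the third is the two-atom chain of O2 and C7. One bridgehead carries a methyl group and is bonded to C7; the other carries one hydrogen and is bonded to O2. As drawn, the two bridgeheads and the two methylene bridges make up a four-membered ring, and each methylene bridge also belongs to a five-membered ring that contains both bridgeheads, O2 and C7.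

C7 is itself a methylene carbon: its four bonds go to O2, to the methyl-bearing bridgehead, to H7a and to H7b. O2 has two single bonds, one to C7 and one to the hydrogen-bearing bridgehead, and neither atom carries a formal charge in the reactant. Both departing hydrogens sit on C7, and C7-H7a and C7-H7b break in the same step. At the saddle point, the reacting atoms C7, H7a and H7b form a three-membered ring, and O2-C7 lies outside it.

The products are `[H][H]`, the molecule formed from H7a and H7b, and `CC12[C-:7]=[O+:2]C(C1)C2`. In the latter, O2-C7 rises to a double bond, O2 bears a formal positive charge, and C7 bears a formal negative charge and no hydrogen.

Counted from the minimum at the reactant end of the path: electronic energies, gas phase, geometries from B3LYP-D3(BJ)/def2-SVP throughout. This step's barrier is 95.4 kcal/mol at M06-2X/def2-TZVP and 92.4 kcal/mol at ωB97M-V/def2-TZVP: it moves by -3.0 kcal/mol. The class's own record, 75 steps computed alike: a median move of -2.8 kcal/mol, eight of ten from -3.0 kcal/mol to -2.5 kcal/mol: this step lies at the lower edge of that span. What to allow for on a next step of this class computed alike: 0.3 kcal/mol around the barrier at M06-2X/def2-TZVP with the class's median added, as in eight of ten or more of these steps. This step's own sum, 92.6 kcal/mol, misses its barrier at ωB97M-V/def2-TZVP by 0.2 kcal/mol: within the allowance; with nothing added the two barriers lie 3.0 kcal/mol apart; this step is one of the 75 steps counted.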